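`Fc1ccc([C:4]#[N+:8][O-:2])cc1.COC[C:9]#[CH:7]>>COC[c:9]1[c:4](-c2ccc(F)cc2)[n:8][o:2][cH:7]1`

`Fc1ccc([C:4]#[N+:8][O-:2])cc1.FC(F)(F)[C:9]#[CH:7]>>Fc1ccc(-[c:4]2[n:8][o:2][cH:7][c:9]2C(F)(F)F)cc1`

Taken from left to right as drawn, each of the two reactions is a 1,3-dipolar cycloaddition of a nitrile oxide to an alkyne.

Both reactions start from the same nitrile oxide: a para-fluorophenyl ring carries C4, C4 is triple-bonded to N8, and N8 is joined to O2. In this molecule N8 has a formal plus charge and O2 a formal minus charge. Its partner on the left-hand side is a terminal alkyne, with a triple bond between C9 and C7 and a hydrogen on C7. The right-hand side of each reaction holds one molecule, with a ring of five atoms in the sequence C4, N8, O2, C7, C9. This molecule has two bonds that the left-hand side lacks, C4-C9 and O2-C7, and these two close the ring. Gone are the triple bonds C4-N8 and C9-C7, both drawn as aromatic ring bonds on the right-hand side, and gone are the formal charges on N8 and O2. No drawn link between two atoms is cut.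

The one group that is changed is the substituent on C9: a methoxymethyl group in the methoxymethyl member, a trifluoromethyl group in the trifluoromethyl member. On each side it sits directly on an atom whose bonds change. On the left-hand side C9 is the inner alkyne carbon, bonded to C7. On the right-hand side C9 is the ring carbon between C4 and C7, so the group stands next to the carbon that bears the fluorophenyl ring.

Lower means further towards the negative; at 1.0 kcal/mol or less apart, two reaction energies are too close to call; the reaction energies compared are electronic ones, from the single level B3LYP-D3(BJ)/def2-SVP; both reaction energies are defined alike: the difference between the separate, relaxed molecules of the two sides, with the left-hand side subtracted; the structures of reactants and products were optimised once, in the gas phase, and both media use them.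

In the gas phase the reaction energy of the methoxymethyl member is -83.3 kcal/mol and that of the trifluoromethyl member -86.0 kcal/mol: the trifluoromethyl member is lower in reaction energy by 2.7 kcal/mol.

The methoxymethyl member has a reaction energy of -82.1 kcal/mol in a conductor-like polarizable continuum model of toluene, the trifluoromethyl member one of -84.8 kcal/mol; the trifluoromethyl member's reaction energy is the lower of the two, by 2.7 kcal/mol.

Subtracting the methoxymethyl member's reaction energy from the trifluoromethyl member's gives the energy of a formal exchange: the trifluoromethyl member's reaction forwards, the methoxymethyl member's backwards.

Putting the conductor-like model of toluene in place of the gas phase shifts the methoxymethyl member's reaction energy by +1.2 kcal/mol and the trifluoromethyl member's by +1.2 kcal/mol: the difference stays at -2.7 kcal/mol, the same to the tenth.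

From 172 reactions of this class 245 pairs were formed and counted: the median shift of a reaction energy is 1.2 kcal/mol in size, the median change of a difference 0.2 kcal/mol; eight in ten differences change by 0.4 kcal/mol or less; a lower member is named in the gas phase in 156 pairs; in the conductor-like model of toluene that member stays lower in 147, gives way in none, and the call is too close in 9; this pair is one of the pairs counted for the class.

If a pair is a new one of this class, the difference in the gas phase serves as the estimate in the conductor-like model of toluene, to within 0.4 kcal/mol eight times out of ten; the ranking is kept in 147 of 156 ranked pairs; one reaction energy alone shifts by 1.2 kcal/mol in the median, at least double the 0.2 kcal/mol of a difference; whether the continuum model is right in itself, these counts do not say.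

In this pair the difference is the same to the tenth at both settings, within the rule's 0.4 kcal/mol; the ranking is the same both times: the trifluoromethyl member lies lower in the gas phase and in the conductor-like model of toluene.

How often such an estimate holds was counted on some computed cases of the class; for further cases it may hold less often.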